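`BrC=[C:9]=[O:6].C[C:1](F)=[C:5]=O`

Bromine and a hydrogen sit on the carbon next to C9 in the ketene `BrC=[C:9]=[O:6]`, where C9 carries O6; a methyl group and fluorine sit on C1, next to C5, in the ketene `C[C:1](F)=[C:5]=O`; the product is `C[C@@:1]1(F)/[C:9](=C\Br)[O:6][C:5]1=O`. As drawn, from left to right, this step is a [2+2] cycloaddition of two ketenes to a 4-alkylidene beta-lactone (the diketene type). Two bonds form: C1-C9 joins the carbon with methyl and fluorine to the central carbon of the bromine-bearing ketene, and C5-O6 joins the central carbon of the methyl and fluorine ketene to the oxygen of the bromine-bearing one. C1-C5 drops to a single bond, and C9-O6 drops to a single bond. The product contains a four-membered ring of three carbons and one oxygen. There, C1 bears methyl, fluorine, C9 and C5, four different neighbours, and is drawn as a stereocentre. C9 carries an exocyclic double bond to the carbon with bromine and hydrogen. C5 bears a carbonyl oxygen and O6, an ester group. Both levels are run on one set of geometries, from B3LYP-D3(BJ)/def2-SVP; the energies are electronic, in the gas phase; reaction energies are differences between the separate, relaxed molecules of the two sides. The reaction energy of this step is -42.8 kcal/mol at M06-2X/def2-TZVP, -44.4 kcal/mol at ωB97M-V/def2-TZVP; that is a shift of -1.6 kcal/mol. Within the class, over 134 counted steps, the same change of level shifts the reaction energy by -1.9 kcal/mol in the median, by -2.5 kcal/mol to -1.3 kcal/mol in eight of ten; this step, one of those counted, lies inside that span. With a further step of this class in hand, its reaction energy at M06-2X/def2-TZVP less 1.9 kcal/mol stands for the one at ωB97M-V/def2-TZVP; the margin is 0.6 kcal/mol (how far the span above reaches from its median); that margin is on the change of level alone. Worked on this step, -42.8 kcal/mol less 1.9 kcal/mol makes -44.7 kcal/mol; the calculation at ωB97M-V/def2-TZVP has -44.4 kcal/mol; the difference, 0.3 kcal/mol, is inside the margin.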